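The 3,5-difluorophenyl member: `Fc1cc(F)cc(/[CH:7]=[CH:8]/[CH2:1][B:3](Cl)Cl)c1>>Fc1cc(F)cc([C@H:7]([CH:8]=[CH2:1])[B:3](Cl)Cl)c1`. The cyanomethyl member: `N#CC/[CH:7]=[CH:8]/[CH2:1][B:3](Cl)Cl>>N#CC[C@H:7]([CH:8]=[CH2:1])[B:3](Cl)Cl`. As drawn, from left to right, either reaction is a 1,3-borotropic shift of an allylboron compound.

Both reactions share one reacting core: a chain of three carbons, C1, C8 and C7, with a double bond drawn between C7 and C8 and a boron atom, B3, on the methylene carbon C1. B3 carries two chlorine atoms in both molecules, and these stay in place. In the same step, the B3-C7 bond forms and the B3-C1 bond breaks, while C8-C7 drops to a single bond and C1-C8 rises to a double bond. The one group that differs stands directly on C7, the atom at which the new bond to boron is made. In the 3,5-difluorophenyl member, C7 carries a benzene ring with fluorine atoms on the two ring carbons meta to the point of attachment; in the cyanomethyl member, it carries a methylene carbon bearing a cyano group. Neither group has a bond that forms or breaks. In each product, C7 is bonded to hydrogen, boron, the varied group and C8, and it is a stereocentre. C8 and C1 make up a vinyl group with C1 as its terminal methylene.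

A barrier means, for both members, the height above the reactant at its lowest located minimum; all barriers here are electronic energies from one level, B3LYP-D3(BJ)/def2-SVP; no lower barrier is named where the two lie within 1.0 kcal/mol; each structure is the one optimised in the gas phase, with the solvent model added by a single-point calculation. In the gas phase the barrier is 26.2 kcal/mol for the 3,5-difluorophenyl member and 24.7 kcal/mol for the cyanomethyl member, a gap of 1.5 kcal/mol with the cyanomethyl member as the lower. The 3,5-difluorophenyl member comes to a barrier of 23.3 kcal/mol in a conductor-like polarizable continuum model of acetonitrile, the cyanomethyl member to one of 22.1 kcal/mol: the cyanomethyl member has the lower barrier, by 1.2 kcal/mol. Going from the gas phase to the conductor-like model of acetonitrile, the barrier of the 3,5-difluorophenyl member moves by -2.9 kcal/mol, that of the cyanomethyl member by -2.6 kcal/mol: the gap (the cyanomethyl member's barrier less the 3,5-difluorophenyl member's) goes from -1.5 kcal/mol to -1.2 kcal/mol and so moves by 0.3 kcal/mol. With 130 pairs of 95 reactions of this class counted, by size, the median move is 2.6 kcal/mol for a barrier and 0.3 kcal/mol for a gap, and eight gaps of ten move by 0.5 kcal/mol or less; 88 of the pairs have a gap that is called in the gas phase: in the conductor-like model of acetonitrile the order is kept in 82 of these, turned round in none and too close to call in 6; this pair is among those counted. If a further pair of this class is in question, take the gap in the gas phase as the estimate of the gap in the conductor-like model of acetonitrile, usually to within 0.5 kcal/mol; a single barrier is another matter: its median move, 2.6 kcal/mol, is at least twice the gap's, 0.3 kcal/mol; what is counted is what the change of medium does to a pair's gap, not the error of the continuum model. This pair's gap moves by 0.3 kcal/mol, within the allowance of 0.5 kcal/mol; and the order stands: the lower barrier is the cyanomethyl member's in the gas phase and in the conductor-like model of acetonitrile.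

How often such an estimate holds was counted on some computed cases of the class; for further cases it may hold less often.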